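`C[C@H]1[N:5]([CH3:1])[C:4]1(C)[CH3:2]`

I start with what is drawn. The drawn ring has three atoms. N5 and C4 sit in it beside a methine carbon. N5 carries the methyl carbon C1. C4 carries two methyl groups, and one of them is C2. The methine carbon carries one methyl group. Here is the step: `C[C@H]1[N:5]([CH3:1])[C:4]1(C)[CH3:2]>>C[C@@H]([N:5]=[CH2:1])[CH:4](C)[CH3:2]`.

I read off the changes. C1-H1 breaks and C2-H1 forms, so H1 moves from C1 to C2. C2-H2 breaks and C4-H2 forms, so H2 moves from C2 to C4. N5-C4 breaks, so the ring opens. N5-C1 rises to a double bond. The reacting atoms form a ring of six atoms at the transition state.

From these structures one would expect N5-C4 to stretch before anything else, as the cheapest motion. The forecaster reasoned that C4 would turn electron-poor as that ring bond stretched. It reasoned that H2 would shift to C4 only once that center existed, so the loss of C2-H2 would trail the ring opening. The forecaster judged that both hydrogen migrations would lack a good driving force. It argued that coupling them to the ring opening in one transition state should fix the height of the barrier. The transition state should then have the ring bond largely gone and the hydrogens in transit, so it should be late. The forecaster concluded that the path would run in two stages around its single saddle.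

Now I walk the path from the reactant end. The level is B3LYP-D3(BJ)/def2-SVP in the gas phase and the energies are given in electronic energy, unless something else is named; a barrier is counted from the minimum at the reactant end of the path. The bond orders are of Wiberg's kind, in the IAO basis and the charges are IAO charges. I look at N5-C4 and at the bonds to H1 and H2. At 4% of the stretch of the path in which the bonds change the electronic energy at B3LYP-D3(BJ)/def2-SVP in the gas phase is 31.5 kcal/mol above the minimum at the reactant end of the path, with C2-H1 at 2.26 Å (bond order 0.01), C4-H2 at 2.00 Å (0.01), C1-H1 at 1.10 Å (0.94), N5-C4 at 1.91 Å (0.75), C2-H2 at 1.11 Å (0.92).

Where does the transition state lie? The transition state comes at 51% of the stretch of the path in which the bonds change. The blind forecast that the transition state would be late does not hold: judged by how far the bond changes have come at the transition state, 42% on average (under 40% early, over 60% late), the transition state is central; the per cent of the stretch says where it lies on the way, which is another measure.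

Next the height of the saddle. I take two barriers. One is a barrier in electronic energy above the minimum at the reactant end of the path at ωB97M-V/def2-TZVP//B3LYP-D3(BJ)/def2-SVP in the gas phase that comes to 82.9 kcal/mol. The other is a barrier in electronic energy above the minimum at the reactant end of the path at B3LYP-D3(BJ)/def2-SVP in the gas phase that comes to 78.2 kcal/mol. The blind forecast of 76.0 kcal/mol for the barrier in electronic energy above the minimum at the reactant end of the path at B3LYP-D3(BJ)/def2-SVP in the gas phase lies 2.2 kcal/mol under the calculated value.

On to the sequence. Do the bonds change together or one after the other? Along the path C1-H1 lags behind N5-C4. Along the path C2-H2 changes before C2-H1. I turn to the pair N5-C4 and C2-H2. The blind forecast that N5-C4 would change before C2-H2 along the path has the numbers leaning in its favor: early on the path they put N5-C4 ahead, though not by enough on every measure for a firm call. The shape of the path comes next. The forecast that the path would run in two stages does not hold: along the path the bonds change in one stage.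

Next I look at C2-H1 and C1-H1. At 97% of the stretch of the path in which the bonds change the electronic energy at B3LYP-D3(BJ)/def2-SVP in the gas phase is 19.1 kcal/mol above the minimum at the reactant end of the path, with C2-H1 at 1.20 Å (bond order 0.83), C4-H2 at 1.11 Å (0.91), C1-H1 at 1.70 Å (0.13), N5-C4 at 2.27 Å (0.03), C2-H2 at 2.01 Å (0.00).

At 97% of that stretch the path is not yet at its end: the energy there lies 30.5 kcal/mol above the minimum at the product end of the path. The calculation gives a reaction energy of -11.4 kcal/mol in electronic energy between the minima at the two ends of the path at B3LYP-D3(BJ)/def2-SVP in the gas phase.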